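`CC(C)(OC(F)(F)F)[C:2]#[CH:7].Cl[B:9](Cl)[Cl:5]`

The alkyne carbon C2 carries a quaternary carbon bearing two methyl groups and a trifluoromethoxy group, while its neighbour C7 is the terminal carbon and holds one hydrogen. The partner is a boron atom, B9, with three chlorines, one of them Cl5. As drawn, the reaction is `CC(C)(OC(F)(F)F)[C:2]#[CH:7].Cl[B:9](Cl)[Cl:5]>>CC(C)(OC(F)(F)F)/[C:2](=[CH:7]/[B:9](Cl)Cl)[Cl:5]`. As drawn, from left to right, this step is a haloboration of an alkyne, boron and the halogen adding to one side over four centres. Two bonds form, C7-B9 and C2-Cl5, and B9-Cl5 breaks. C7-C2 is drawn triple on the left and double on the right. Boron thus ends up bonded to the terminal carbon, and chlorine bonded to the carbon beside the quaternary centre. How high is the saddle point between these two ends? And when one number is quoted for that height, which kind of energy is it, and from which zero is it counted?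

Barriers are counted from the separated molecules; unless something else is named they are given in electronic energy, in the gas phase, at ωB97M-V/def2-TZVP//B3LYP-D3(BJ)/def2-SVP. The step then faces a 15.3 kcal/mol barrier in electronic energy above the separated molecules at ωB97M-V/def2-TZVP//B3LYP-D3(BJ)/def2-SVP in the gas phase. Zero-point energy comes next in the series of kinds. Zero-point energy is the vibrational energy that a molecule keeps even in its lowest vibrational state. With that term included, the saddle point stands behind a 15.5 kcal/mol barrier in electronic energy with zero-point energy above the separated molecules at ωB97M-V/def2-TZVP//B3LYP-D3(BJ)/def2-SVP in the gas phase. The enthalpy count brings a 15.3 kcal/mol barrier in enthalpy above the separated molecules at ωB97M-V/def2-TZVP//B3LYP-D3(BJ)/def2-SVP in the gas phase. What happens to the same saddle point in free energy? The harmonic treatment delivers a 27.1 kcal/mol barrier in free energy (harmonic, 1 atm) above the separated molecules at ωB97M-V/def2-TZVP//B3LYP-D3(BJ)/def2-SVP in the gas phase. A separate treatment of the low modes leads to a 28.4 kcal/mol barrier in free energy (low modes after Grimme, 1 atm) above the separated molecules at ωB97M-V/def2-TZVP//B3LYP-D3(BJ)/def2-SVP in the gas phase. The other standard state, taken with each of these two treatments, brings a 25.2 kcal/mol barrier in free energy (harmonic, 1 M) above the separated molecules at ωB97M-V/def2-TZVP//B3LYP-D3(BJ)/def2-SVP in the gas phase and a 26.5 kcal/mol barrier in free energy (low modes after Grimme, 1 M) above the separated molecules at ωB97M-V/def2-TZVP//B3LYP-D3(BJ)/def2-SVP in the gas phase.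

So far every number has started from the separated molecules. But the two partners also form a complex, a minimum at the reactant end of the path. What does the barrier look like from there? The saddle point then stands behind a 19.7 kcal/mol barrier in electronic energy above the complex of the two partners at ωB97M-V/def2-TZVP//B3LYP-D3(BJ)/def2-SVP in the gas phase. The matching free-energy figure is a 22.1 kcal/mol barrier in free energy (harmonic, 1 atm) above the complex of the two partners at ωB97M-V/def2-TZVP//B3LYP-D3(BJ)/def2-SVP in the gas phase. The gap between the two zeros can also be stated directly. Counted from the complex of the two partners the barrier in electronic energy at B3LYP-D3(BJ)/def2-SVP in the gas phase is 6.6 kcal/mol higher than counted from the separated molecules. Keep basis-set superposition in mind: with a double-zeta basis, partners that sit close use each other's basis functions, so the complex and the saddle point both come out a few kcal/mol too low relative to the separated molecules.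

Where does the step lead? The path has a reaction energy of -17.2 kcal/mol in electronic energy between the minima at the two ends of the path at B3LYP-D3(BJ)/def2-SVP in the gas phase. The path also has a reaction energy of -15.4 kcal/mol in electronic energy between the minima at the two ends of the path at ωB97M-V/def2-TZVP//B3LYP-D3(BJ)/def2-SVP in the gas phase.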